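We begin at the reactant end of the path, with `CC(C)C[CH2:6][C:9]Cl` on the board. Reading it from the left, a branched four-carbon chain is joined to C6, and C6 is joined to C9. C6 carries two hydrogens, and the one we follow is named H6. C9 has two neighbours, C6 and a chlorine atom, and carries no hydrogen.

Now the whole change as drawn: `CC(C)C[CH2:6][C:9]Cl>>CC(C)C/[CH:6]=[CH:9]\Cl`. On the right, C9 carries the chlorine atom and the former H6, and a double bond joins C6 and C9. Setting the two sides against each other, H6-C9 forms, H6-C6 breaks, and C6-C9 rises to a double bond. Let us count neighbours. C6 has four on the left and three on the right. C9 has two on the left and three on the right. H6 is the one atom that changes its partner, passing from C6 to the adjacent C9, and the branched chain is drawn alike on both sides. As drawn, from left to right, this step is a 1,2-shift of hydrogen in a singlet carbene.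

Two conventions go on the board next. What follows is electronic energy at B3LYP-D3(BJ)/def2-SVP in the gas phase, with each barrier counted from the minimum at the reactant end of the path, wherever nothing else is named. Also, by bond order is meant the Wiberg bond order in the IAO basis, by charge the IAO charge.

The bonds to watch are H6-C9 and H6-C6. Once 2% of the stretch of the path in which the bonds change lies behind, the electronic energy at B3LYP-D3(BJ)/def2-SVP in the gas phase has come to 1.7 kcal/mol above the minimum at the reactant end of the path; H6-C9 measures 1.83 Å (bond order 0.10), H6-C6 measures 1.13 Å (0.82).

Where along this stretch does the transition state lie? The transition state comes at 48% of the stretch of the path in which the bonds change. Does that make it early, central or late? Early or late is judged here by the bond orders: on average the two forming and breaking bonds have come 43% of their way at the transition state (early under 40%, late over 60%), which makes it central; the place on the way, in per cent of the stretch, is a second measure. And how high is that saddle point? The calculation finds a 7.8 kcal/mol barrier above the minimum at the reactant end of the path, in electronic energy at B3LYP-D3(BJ)/def2-SVP in the gas phase, and alongside it a 7.3 kcal/mol barrier above the minimum at the reactant end of the path, in electronic energy at ωB97M-V/def2-TZVP//B3LYP-D3(BJ)/def2-SVP in the gas phase. The path runs in one stage.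

We turn to H6-C9 and H6-C6 once more. Once 99% of the stretch of the path in which the bonds change lies behind, the electronic energy at B3LYP-D3(BJ)/def2-SVP in the gas phase has come to 21.9 kcal/mol below the minimum at the reactant end of the path; H6-C9 measures 1.13 Å (bond order 0.89), H6-C6 measures 1.77 Å (0.05).

At 99% of that stretch the path is not yet at its end: the energy there lies 41.1 kcal/mol above the minimum at the product end of the path. The calculation assigns the step a -63.0 kcal/mol reaction energy between the minima at the two ends of the path, in electronic energy at B3LYP-D3(BJ)/def2-SVP in the gas phase.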